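The tert-butyl member: `C[c:1]1[n:11][n:7][cH:2][n:5][n:3]1.CC(C)(C)[C:4]#[CH:8]>>CC(C)(C)[C:4]1=[CH:8][C@@H:2]2[N:7]=[N:11][C@@:1]1(C)[N:3]=[N:5]2`. The trimethylsilyl member: `C[c:1]1[n:11][n:7][cH:2][n:5][n:3]1.C[Si](C)(C)[C:4]#[CH:8]>>C[Si](C)(C)[C:4]1=[CH:8][C@@H:2]2[N:7]=[N:11][C@@:1]1(C)[N:3]=[N:5]2`. Read from left to right, both reactions drawn here are of one class: each is a Diels-Alder reaction of an azine with an alkyne.

The single change between the two structures lies in the alkyne: the tert-butyl member carries a tert-butyl group on C4, and the trimethylsilyl member carries a trimethylsilyl group on that atom. The azine is the same molecule in both reactions, a methyl-substituted tetrazine: a six-membered ring that runs C1, N3, N5, C2, N7, N11, with the methyl group on C1 and a hydrogen on C2. Each alkyne is terminal, with a hydrogen on C8. Two bonds form, C1-C4 and C2-C8, and as drawn none breaks. Within the ring, C1-N3, N5-C2, C1-N11 and N7-C2 drop to single bonds, while N3-N5 and N11-N7 rise to double bonds. C4-C8, a triple bond in the alkyne, is a double bond in the product. The changed group therefore sits directly on an atom that gains a bond, and the new neighbour of that atom is the methyl-bearing C1. Each product is bicyclic: C1 and C2 are the bridgeheads, linked by three bridges of two atoms each, N3-N5, N11-N7 and C4-C8.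

No lower barrier is named where the two lie within 1.0 kcal/mol; either member's barrier starts from the separated molecules; the geometries come from the gas phase for both media; the kind of energy and the level stay the same throughout: electronic energy, at B3LYP-D3(BJ)/def2-SVP. The barriers in the gas phase are 18.9 kcal/mol for the tert-butyl member and 14.6 kcal/mol for the trimethylsilyl member: the trimethylsilyl member has the lower barrier, by 4.3 kcal/mol. The tert-butyl member's barrier stands at 18.9 kcal/mol and the trimethylsilyl member's at 14.7 kcal/mol in a conductor-like polarizable continuum model of toluene; between the two lies a gap of 4.2 kcal/mol, the trimethylsilyl member being the lower. Between the gas phase and the conductor-like model of toluene the two barriers move by 0.0 kcal/mol (the tert-butyl member) and +0.1 kcal/mol (the trimethylsilyl member); taken as the trimethylsilyl member's barrier less the tert-butyl member's, the gap is -4.3 kcal/mol in the gas phase and -4.2 kcal/mol in the conductor-like model of toluene, a move of 0.1 kcal/mol. Among 50 counted pairs that 50 reactions of the class form, the median size of a barrier's move is 0.3 kcal/mol, that of a gap's move 0.3 kcal/mol; 0.6 kcal/mol or less is the move of eight gaps in ten; the order that is called in the gas phase, in 22 pairs, stands in the conductor-like model of toluene in 16, is turned round in none and is too close to call in 6; this pair is one of those counted. Turning to a further pair of the class, the estimate of the gap in the conductor-like model of toluene is the gap in the gas phase, to within 0.6 kcal/mol in eight cases of ten; a single barrier moves no further here than a gap: 0.3 kcal/mol in the median against 0.3 kcal/mol; how true the continuum model is lies outside these numbers. Here the gap moves by 0.1 kcal/mol, which is within the allowance of 0.6 kcal/mol; and the order stands: the lower barrier is the trimethylsilyl member's in the gas phase and in the conductor-like model of toluene.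

How often such an estimate holds was counted on some computed cases of the class; for further cases it may hold less often.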